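Question: for the step `CS[C:7](=[S:5])[O:6][C@H:2](C=O)[CH2:3]c1ccco1>>CS[C:7]([SH:5])=[O:6].O=C/[CH:2]=[CH:3]\c1ccco1`, how high is the barrier, and which number does that word stand for?

Answer: H3-S5 forms, and H3-C3 and C2-O6 break. C3-C2 rises to a double bond, O6-C7 rises to a double bond, and C7-S5 drops to a single bond. S5 takes H3 from C3, and O6 leaves C2. At the transition state the reacting atoms H3, S5, C7, O6, C2 and C3 form a ring of six atoms. As drawn, from left to right, this step is a Chugaev elimination.

Two things are open. How high does this saddle point lie above the reactant, and how far does that height move from one kind of energy to the next? Here the level is ωB97M-V/def2-TZVP//B3LYP-D3(BJ)/def2-SVP in the gas phase, energies are told in electronic energy and a barrier is measured from the reactant at its lowest located minimum, save where something else is named. The calculation gives the step a barrier of 45.7 kcal/mol above the reactant at its lowest located minimum, in electronic energy at ωB97M-V/def2-TZVP//B3LYP-D3(BJ)/def2-SVP in the gas phase.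

What does the zero-point term do to this figure? With that term included, the step has a barrier of 41.6 kcal/mol above the reactant at its lowest located minimum, in electronic energy with zero-point energy at ωB97M-V/def2-TZVP//B3LYP-D3(BJ)/def2-SVP in the gas phase. For the same saddle point, the barrier, counted from the reactant at its lowest located minimum, falls by 4.1 kcal/mol when electronic energy with zero-point energy takes the place of electronic energy at B3LYP-D3(BJ)/def2-SVP in the gas phase.

Enthalpy comes next, and here the step shows a barrier of 41.6 kcal/mol above the reactant at its lowest located minimum, in enthalpy at ωB97M-V/def2-TZVP//B3LYP-D3(BJ)/def2-SVP in the gas phase.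

The free energy of activation is the free energy of the transition state minus that of the reactant, and it is the quantity that enters the rate constant. For this step it comes out as a barrier of 41.3 kcal/mol above the reactant at its lowest located minimum, in free energy (harmonic, 1 atm) at ωB97M-V/def2-TZVP//B3LYP-D3(BJ)/def2-SVP in the gas phase. On the same saddle point, the barrier, counted from the reactant at its lowest located minimum, falls by 4.4 kcal/mol when free energy (harmonic, 1 atm) takes the place of electronic energy at B3LYP-D3(BJ)/def2-SVP in the gas phase.

What do the low modes do? Treated after Grimme, they leave the step with a barrier of 41.5 kcal/mol above the reactant at its lowest located minimum, in free energy (low modes after Grimme, 1 atm) at ωB97M-V/def2-TZVP//B3LYP-D3(BJ)/def2-SVP in the gas phase.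

And the standard state? The harmonic treatment, taken to the other standard state, gives a barrier of 41.3 kcal/mol above the reactant at its lowest located minimum, in free energy (harmonic, 1 M) at ωB97M-V/def2-TZVP//B3LYP-D3(BJ)/def2-SVP in the gas phase. The Grimme treatment, taken to that state, gives a barrier of 41.5 kcal/mol above the reactant at its lowest located minimum, in free energy (low modes after Grimme, 1 M) at ωB97M-V/def2-TZVP//B3LYP-D3(BJ)/def2-SVP in the gas phase.

Where does the step lead? The step has a reaction energy that comes to 2.2 kcal/mol between the minima at the two ends of the path, in electronic energy at ωB97M-V/def2-TZVP//B3LYP-D3(BJ)/def2-SVP in the gas phase. The same path has a reaction energy that comes to -2.5 kcal/mol between the minima at the two ends of the path, in electronic energy at B3LYP-D3(BJ)/def2-SVP in the gas phase.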